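Question: what does exchanging the 2-furyl group of the aldehyde for a methoxymethyl group do to the barrier and to the transition state of its ring-forming addition to a diene?

Answer: both reactions share the diene `CS(=O)(=O)[C:2]([CH:7]=[CH2:8])=[CH2:4]` and the same reacting atoms, drawn here for the methoxymethyl member: `CS(=O)(=O)[C:2]([CH:7]=[CH2:8])=[CH2:4].COCC[CH:3]=[O:5]>>COCC[C@@H:3]1[CH2:8][CH:7]=[C:2](S(C)(=O)=O)[CH2:4][O:5]1`. Two bonds form, C8-C3 and C4-O5, and a ring of six atoms closes. In the same step, C3-O5 drops to a single bond, C8-C7 drops to a single bond, C2-C4 drops to a single bond and C7-C2 rises to a double bond. The methylsulfonyl group stays on C2 in both reactions.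

The one difference lies in the aldehyde: `COCC[CH:3]=[O:5]` is the methoxymethyl partner and `[O:5]=[CH:3]Cc1ccco1` the 2-furyl partner. In each, C3 carries a methylene group, and the varied group stands on that methylene. It is one atom away from C3, an atom that gains a bond, and it belongs to no atom of the new ring. How high is the barrier in each member? Does the change reach the new bond at C3, and does it reach the new bond at O5?

Energies come next, and unless the sentence names something else, read every energy as electronic energy at ωB97M-V/def2-TZVP on geometries from B3LYP-D3(BJ)/def2-SVP in the gas phase and every barrier as measured from the separated molecules. In the calculation, from the 2-furyl member to the methoxymethyl member the barrier in electronic energy above the separated molecules at ωB97M-V/def2-TZVP//B3LYP-D3(BJ)/def2-SVP in the gas phase goes up by 4.6 kcal/mol, from 18.0 kcal/mol to 22.6 kcal/mol.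

Now the two transition states. Each has a ring of six reacting atoms and is endo. For the charges and the progress of bonds, the bond orders are of Wiberg's kind, in the IAO basis and the charges are IAO charges, at B3LYP-D3(BJ)/def2-SVP. The varied group stands next to C3, and the bond to ask about at this point is C8-C3. Its length answers directly: C8-C3 at the transition state of the methoxymethyl member, 2.17 Å, is longer than that bond at the transition state of the 2-furyl member, 2.12 Å. The other new bond lies at the opposite end of the ring, and there C4-O5 at the transition state of the methoxymethyl member, 1.87 Å, is shorter than that bond at the transition state of the 2-furyl member, 1.92 Å.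

How do the two new bonds compare within a member? For the furan-bearing partner, at the transition state of the 2-furyl member, C4-O5 and C8-C3 are about equally far along. Along the whole path, the transition state is central in both members.

What of the four atoms that take part in the new bonds? Here the two members are about the same in the charge on C8, the charge on C4, the charge on C3 and the charge on O5, all at the transition state.

The step ends in the rings `COCC[C@@H]1CC=C(S(C)(=O)=O)CO1` and `CS(=O)(=O)C1=CC[C@H](Cc2ccco2)OC1`. For these end points, the reaction energy in electronic energy between the separate, relaxed molecules of the two sides at ωB97M-V/def2-TZVP//B3LYP-D3(BJ)/def2-SVP in the gas phase for the 2-furyl member, -30.7 kcal/mol, and that for the methoxymethyl member, -31.5 kcal/mol, are about the same.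

One pair of barriers remains: the barrier in electronic energy above the separated molecules at B3LYP-D3(BJ)/def2-SVP in the gas phase for the 2-furyl member, 11.3 kcal/mol, is lower than that for the methoxymethyl member, 15.2 kcal/mol.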